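In the reactant `C[C:5]#[N+:7][C-:4](c1ccc(C(F)(F)F)cc1)[CH:3]=[CH2:2]`, C4 carries a formal negative charge and bears two carbon groups: a phenyl ring with a trifluoromethyl group in the para position, and a vinyl group made of C3 and its methylene end C2. Next to C4 stands N7, with a formal positive charge, and N7 is triple-bonded to C5, which bears a methyl group. The product as drawn is `C[C:5]1=[N:7][C:4](c2ccc(C(F)(F)F)cc2)=[CH:3][CH2:2]1`. Comparing the two drawings, C5-C2 forms, C4-C3 rises to a double bond and C3-C2 drops to a single bond. C5-N7 is drawn triple on the left and double on the right. The product holds a five-membered ring. As drawn, from left to right, this step is a 1,5-electrocyclisation of a C-vinyl nitrile ylide.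

How high is the barrier of this step? From which point is it counted, how does the number change with the level of theory on fixed geometries, and what does a surrounding solvent do to it? For the numbers that answer these questions, what follows is electronic energy at ωB97M-V/def2-TZVP on geometries from B3LYP-D3(BJ)/def2-SVP in the gas phase wherever nothing else is named, with each barrier counted from the reactant at its lowest located minimum. On this count, the calculation finds a barrier in electronic energy above the reactant at its lowest located minimum at ωB97M-V/def2-TZVP//B3LYP-D3(BJ)/def2-SVP in the gas phase that comes to 8.9 kcal/mol. A second starting point is the minimum at the reactant end of the path. The step then shows a barrier in electronic energy above the minimum at the reactant end of the path at ωB97M-V/def2-TZVP//B3LYP-D3(BJ)/def2-SVP in the gas phase that comes to 8.8 kcal/mol.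

Now the level of theory. Keeping the structures of the saddle point and of the minima on both sides as B3LYP-D3(BJ)/def2-SVP gave them, the barrier in electronic energy above the reactant at its lowest located minimum in the gas phase is 11.5 kcal/mol at B3LYP-D3(BJ)/def2-SVP, 10.2 kcal/mol at B3LYP-D3(BJ)/6-31G(d), 10.9 kcal/mol at M06-2X/6-311+G(d,p), 10.6 kcal/mol at ωB97X-D/def2-TZVP and 8.9 kcal/mol at ωB97M-V/def2-TZVP. Each of these values can also be read as a shift against the level that produced the geometries. Set against B3LYP-D3(BJ)/def2-SVP, B3LYP-D3(BJ)/6-31G(d)//B3LYP-D3(BJ)/def2-SVP lowers the barrier, counted from the reactant at its lowest located minimum, by 1.3 kcal/mol, both in electronic energy in the gas phase. In the same comparison, set against B3LYP-D3(BJ)/def2-SVP, M06-2X/6-311+G(d,p)//B3LYP-D3(BJ)/def2-SVP moves the barrier, counted from the reactant at its lowest located minimum, by 0.6 kcal/mol, which counts as about the same, both in electronic energy in the gas phase. Likewise, set against B3LYP-D3(BJ)/def2-SVP, ωB97X-D/def2-TZVP//B3LYP-D3(BJ)/def2-SVP moves the barrier, counted from the reactant at its lowest located minimum, by 0.9 kcal/mol, which counts as about the same, both in electronic energy in the gas phase.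

Solvent comes last, with the level of the geometries kept. Two solvents enter, each through two continuum models. Going from the gas phase to a conductor-like polarizable continuum model of acetonitrile at B3LYP-D3(BJ)/def2-SVP, in electronic energy, moves the barrier, counted from the reactant at its lowest located minimum, by 0.2 kcal/mol, which counts as about the same. Equally, going from the gas phase to the SMD (solvation model based on density) continuum model of acetonitrile at B3LYP-D3(BJ)/def2-SVP, in electronic energy, moves the barrier, counted from the reactant at its lowest located minimum, by 0.3 kcal/mol, which counts as about the same. For the second solvent, going from the gas phase to a conductor-like polarizable continuum model of toluene at B3LYP-D3(BJ)/def2-SVP, in electronic energy, moves the barrier, counted from the reactant at its lowest located minimum, by 0.1 kcal/mol, which counts as about the same. With the other model, going from the gas phase to the SMD (solvation model based on density) continuum model of toluene at B3LYP-D3(BJ)/def2-SVP, in electronic energy, moves the barrier, counted from the reactant at its lowest located minimum, by 0.2 kcal/mol, which counts as about the same.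

The path ends at the ring. The step has a reaction energy of -42.7 kcal/mol in electronic energy between the minima at the two ends of the path at B3LYP-D3(BJ)/def2-SVP in the gas phase. It also has a reaction energy of -52.2 kcal/mol in electronic energy between the minima at the two ends of the path at ωB97M-V/def2-TZVP//B3LYP-D3(BJ)/def2-SVP in the gas phase.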